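Look at the two reactants as drawn before you think about any energy. The aminomethyl member is `NC[NH:3][O:8][CH2:5]N` and the isopropyl member is `CC(C)[NH:3][O:8][CH2:5]N`. In both, N3 is bonded to O8, and O8 is bonded to the methylene carbon C5, which bears an amino group. What has to happen? C5-O8 breaks and C5-N3 forms, giving `NC[NH+:3]([O-:8])[CH2:5]N` and `CC(C)[N@H+:3]([O-:8])[CH2:5]N`. In each product N3 is drawn with a positive formal charge and O8 with a negative one. The three reacting atoms make a ring of three atoms at the saddle point.

Where does the one change sit? Directly on N3, an atom that receives a new bond. In one member that group is an isopropyl group; in the other it is a methylene carbon that carries a second amino group.

What would you guess from the structures alone? The forecaster reasoned that positive charge builds on N3 at the three-centred saddle point. It reasoned that the amino group on C5 would help both members equally, so that the difference should come from the group on N3. The forecaster argued that a branched alkyl group would feed electron density to N3 and support that charge. It thought that the second amino group of the other member would pull density away from N3. The forecaster judged that the size of the isopropyl group would count for little against this.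

Now you need energies, and a convention for them: what follows is electronic energy at B3LYP-D3/TZVP in the gas phase wherever nothing else is named, with each barrier counted from the reactant as the data set optimised it on its own. The energies are the RGD1 data set's own, at B3LYP-D3/TZVP; the set assigned each saddle point to its reaction with a trained classifier and reports no path followed from any of them at a DFT level; bond orders and charges are ours, at B3LYP-D3(BJ)/def2-SVP on the data set's geometries.

Which member has the lower climb? On the ranking of the two barriers: the blind forecast that the isopropyl member would have the lower barrier does not hold: the barrier in electronic energy at B3LYP-D3/TZVP in the gas phase (above the reactant as the data set optimised it on its own) for the isopropyl member, 62.3 kcal/mol, is higher than that for the aminomethyl member, 59.9 kcal/mol. From one member to the other, the calculation gives that the barrier in electronic energy at B3LYP-D3/TZVP in the gas phase (above the reactant as the data set optimised it on its own) of the aminomethyl member lies 2.4 kcal/mol below that of the isopropyl member. On the size of the gap: the blind forecast of 2.0 kcal/mol for the gap by which the isopropyl member would lie below the other, both barriers taken in electronic energy at B3LYP-D3/TZVP in the gas phase (above the reactant as the data set optimised it on its own), came out 4.4 kcal/mol too large.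

Next, set the two saddle points side by side. A word on the quantities used: the charges are IAO charges and the bond orders are of Wiberg's kind, in the IAO basis, at B3LYP-D3(BJ)/def2-SVP on the data set's geometries. The group that varies stands on N3. The calculation shows N3 with a charge of -0.24 e at the transition state of the aminomethyl member, and it shows N3 with a charge of -0.22 e at the transition state of the isopropyl member. Now the two changing bonds, member by member: C5-O8 is further along than C5-N3 at the transition state of the aminomethyl member, and at the transition state of the isopropyl member, C5-O8 is further along than C5-N3. On the position of the saddle point between the two sides: the transition state is central in both members. For the remaining descriptors, the calculation finds that the two members are about the same in the mean share of their change in bond order that the two forming and breaking bonds have made, the charge on C5, the charge on O8 and the synchronicity, all at the transition state. And the energy of the product side? The calculation finds that the reaction energy in electronic energy at B3LYP-D3/TZVP in the gas phase (between the molecules of the two sides, each as the data set optimised it on its own) for the isopropyl member, 14.8 kcal/mol, and that for the aminomethyl member, 14.6 kcal/mol, are about the same.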